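`CO[C:5](=[O:2])[N-:7][N+:1]#[C:3]c1ccccc1F`

Groups first. N7, the nitrogen with the formal negative charge, carries a methoxycarbonyl group, whose carbon is C5 and whose carbonyl oxygen is O2. C3 carries a phenyl ring with a fluorine on the ring carbon next to the point of attachment. As drawn: `CO[C:5](=[O:2])[N-:7][N+:1]#[C:3]c1ccccc1F>>CO[c:5]1[o:2][c:3](-c2ccccc2F)[n:1][n:7]1`. As drawn, from left to right, this step is a ring closure of an N-acyl nitrile imine to a 1,3,4-oxadiazole. The ring closes through the carbonyl oxygen of the alkoxycarbonyl group on nitrogen, not through that group's alkoxy oxygen.

The reactant `CO[C:5](=[O:2])[N-:7][N+:1]#[C:3]c1ccccc1F` is one open chain: C5 is bonded to N7, N7 to N1, and N1 to C3 by a triple bond, with the formal positive charge on N1. O2 is double-bonded to C5 and has no bond to C3. The product `CO[c:5]1[n:7][n:1][c:3](-c2ccccc2F)[o:2]1` is an uncharged five-membered ring made of O2, C3, N1, N7 and C5, with the methoxy group on C5 and the fluorophenyl ring on C3. One bond is new: C3-O2 forms and closes the ring. No bond is gone as drawn. Writing the ring with localised bonds, C5-O2 drops to a single bond, N7-C5 rises to a double bond, and C3-N1 goes from triple to double. Both formal charges are gone on the product side.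

The energies are electronic, in the gas phase; reaction energies are differences between the reactant and the product, each at its lowest located minimum; the geometries come from B3LYP-D3(BJ)/def2-SVP and stay the same at both levels. At B3LYP-D3(BJ)/def2-SVP this step's reaction energy is -20.6 kcal/mol; at B3LYP-D3(BJ)/def2-TZVP it is -19.3 kcal/mol: the reaction energy shifts by +1.3 kcal/mol. In this class, with 134 steps counted, the median shift is +0.9 kcal/mol, with eight of ten between +0.1 kcal/mol and +1.4 kcal/mol; this step is among those counted and lies inside that span. For a further step of this class, its reaction energy at B3LYP-D3(BJ)/def2-SVP plus 0.9 kcal/mol stands for the one at B3LYP-D3(BJ)/def2-TZVP, with a margin of 0.8 kcal/mol, that span's farthest reach from its median; that margin is on the change of level alone. This step by the rule: -20.6 kcal/mol plus 0.9 kcal/mol comes to -19.7 kcal/mol, against -19.3 kcal/mol at B3LYP-D3(BJ)/def2-TZVP; the difference, 0.4 kcal/mol, is inside the margin. This step's reaction energy is better taken from ωB97M-V/def2-TZVP, which on the same geometries gives -29.6 kcal/mol.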